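`COC[C@@H:8]1[C:5](=O)[CH:1]=[C:6]1c1ccccc1`

A carbonyl group sits at C5, a phenyl ring at C6, a methoxymethyl group and a hydrogen at C8, and a single hydrogen at C1, all on one four-membered ring: `COC[C@@H:8]1[C:5](=O)[CH:1]=[C:6]1c1ccccc1>>COC/[CH:8]=[C:6](\c1ccccc1)[CH:1]=[C:5]=O`. The step drawn here, read from left to right, is an electrocyclic ring opening of a cyclobutenone to a vinylketene. The ring runs from C5 to C1, on to C6, on to C8 and back to C5. C1 and C6 share its one carbon-carbon double bond, so the phenyl ring is attached directly to an alkene carbon, and the other alkene carbon carries hydrogen. C5 is the carbonyl carbon, joined by single bonds to C1 and to C8, and it carries no hydrogen. C8 is the saturated ring carbon and the one stereocentre of the reactant. The methoxymethyl group is bound to it through its methylene carbon, which places the ether oxygen one atom removed from the ring. The two substituents that are not hydrogen or oxygen, the phenyl ring and the methoxymethyl group, therefore stand on adjacent ring atoms, C6 and C8, and the carbonyl carbon is adjacent to C8 on the other side. Four bonds change in this step. C5-C8 breaks, and it is the one bond lost; no bond forms between atoms that were unbonded in the reactant. C5-C1 rises to a double bond, C6-C8 rises to a double bond, and C1-C6 drops to a single bond. The ring is gone in the product, an open chain with a ketene unit at its end: C5 now bears a double bond to C1 beside its double bond to oxygen. The new C6-C8 double bond is drawn with the methoxymethyl group and the phenyl ring on the same side, and no stereocentre remains. Both barriers count from the reactant at its lowest located minimum, at B3LYP-D3(BJ)/def2-SVP, with geometries and harmonic frequencies of that level, as an ideal gas at 298.15 K and 1 atm; in this class one molecule passes through the saddle point. The Gibbs free energy of activation is the electronic barrier plus the changes in zero-point energy and thermal enthalpy, plus the entropy term, which is minus the temperature times the change in entropy. In electronic energy 28.4 kcal/mol, in free energy 26.7 kcal/mol: this reaction's correction comes to -1.7 kcal/mol. Over 606 counted reactions of the class: a median of -1.8 kcal/mol, -2.4 kcal/mol to -1.3 kcal/mol for four in five; here it lies inside that range. Among these reactions a correction of -1.8 kcal/mol brought the electronic barrier to the one in free energy, within a margin of 0.6 kcal/mol, in at least four cases in five. Here: 26.6 kcal/mol with the median correction, 26.7 kcal/mol by the calculation: 0.1 kcal/mol apart, inside the margin.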